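Which bonds have to be made and broken, atom by atom, in `Fc1cccc([C:7]([CH:10]=[C:8]=[O:6])=[O:5])c1.CO[C:3]#[CH:9]>>CO[c:3]1[o:5][c:7](-c2cccc(F)c2)[cH:10][c:8](=[O:6])[cH:9]1`?

The step drawn here, read from left to right, is a [4+2] cycloaddition of an alpha-oxoketene with an alkyne to a 4H-pyran-4-one.

Two bonds form, O5-C3 and C8-C9, and none breaks outright. All the other changes in the drawn structures are changes of bond order between atoms that stay joined.

What does each molecule bring to the reacting atoms? The ketene `[O:6]=[C:8]=[CH:10][C:7](=[O:5])c1cccc(F)c1` carries the chain O5, C7, C10, C8. O5 is the ketone oxygen, joined by a double bond to C7. C7 also bears the meta-fluorophenyl group and is joined by a single bond to C10. C10 bears one hydrogen and a double bond to C8, the ketene carbon, which in turn is joined by a double bond to O6. The alkyne `[CH:9]#[C:3]OC` is methoxyacetylene: a triple bond joins C3, which bears the methoxy group through its oxygen, to C9, which bears one hydrogen.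

Which ends meet? O5 of the ketone meets C3, the alkyne carbon with the methoxy group. C8 of the ketene meets C9, the alkyne carbon with the hydrogen.

What happens to the bonds between? O5-C7 drops to a single bond, and C10-C8 drops to a single bond. C7-C10 rises to a double bond. C3-C9 goes from a triple bond to a double bond. O6 is drawn with a double bond to C8 on both sides of the arrow.

What is new in `CO[c:3]1[cH:9][c:8](=[O:6])[cH:10][c:7](-c2cccc(F)c2)[o:5]1`? A six-membered ring of C3, O5, C7, C10, C8 and C9, with O5 as its ring oxygen. C3 now bears both O5 and the methoxy group, and C8 bears O6 as the ring carbonyl oxygen.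

The geometries come from B3LYP-D3(BJ)/def2-SVP; the barriers, electronic energies in the gas phase, count from the separated molecules. From B3LYP/def2-SVP to B3LYP-D3(BJ)/def2-SVP this step's barrier goes from 8.5 kcal/mol to 2.8 kcal/mol: by -5.7 kcal/mol. For that change the class's median is -5.9 kcal/mol over 47 steps computed alike; eight of ten lie between -7.9 kcal/mol and -5.5 kcal/mol; this step lies inside that span. Add the class's median to a barrier at B3LYP/def2-SVP: in eight of ten or more of these steps the sum lay within 2.0 kcal/mol of the barrier at B3LYP-D3(BJ)/def2-SVP; on a next step of the class allow for as much. Tried on this step: 2.6 kcal/mol expected, 2.8 kcal/mol found at B3LYP-D3(BJ)/def2-SVP: off by 0.2 kcal/mol, inside the allowance.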